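`C/[CH:2]=[C:4](/C)[CH:9]=[O:8]`

Notes to self, closure of the enal. At the saddle point the reacting atoms C2, C4, O8 and C9 form a ring of four atoms, and every bond that changes lies among them. The step as drawn is `C/[CH:2]=[C:4](/C)[CH:9]=[O:8]>>C[CH:2]1[CH:9]2[O:8][C:4]21C`.

Reading the reactant `C/[CH:2]=[C:4](/C)[CH:9]=[O:8]`: C2 is double-bonded to C4, C4 carries a methyl group and the aldehyde carbon C9, and C9 is double-bonded to O8. The chain therefore runs C2, C4, C9, O8. In the product `C[CH:2]1[CH:9]2[O:8][C:4]21C` the C9-C2 bond forms and the C4-O8 bond forms. C4-C2 drops to a single bond, and C9-O8 drops to a single bond as well. The bond from C4 to C9 stays in place. As drawn, the product holds two three-membered rings that share this kept bond: one of carbons only, one with the oxygen in it.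

The geometries of the saddle point and of the minima on both sides were optimised at B3LYP-D3(BJ)/def2-SVP in the gas phase. The other levels are single points on those same structures.

Questions to keep open while reading on. How high is the barrier for closing two bonds across this short chain? What does the bicyclic product cost against the open enal? How far does the barrier differ between the levels? What does the dispersion term do to it?

Convention before any energy: what follows is electronic energy at B3LYP-D3(BJ)/def2-SVP in the gas phase wherever nothing else is named, with each barrier counted from the minimum at the reactant end of the path.

For the barrier, keeping the structures of the saddle point and of the minima on both sides as B3LYP-D3(BJ)/def2-SVP gave them, the barrier in electronic energy above the minimum at the reactant end of the path in the gas phase is 92.6 kcal/mol at B3LYP-D3(BJ)/def2-SVP, 91.9 kcal/mol at B3LYP/def2-SVP and 93.5 kcal/mol at M06-2X/def2-TZVP.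

Next the dispersion term, taken by itself: at B3LYP-D3(BJ)/def2-SVP, in electronic energy, the D3(BJ) dispersion term moves the barrier, counted from the minimum at the reactant end of the path, by 0.6 kcal/mol, which counts as about the same.

Then the step to the other functional and basis set: in electronic energy in the gas phase, the change from B3LYP-D3(BJ)/def2-SVP to M06-2X/def2-TZVP//B3LYP-D3(BJ)/def2-SVP moves the barrier, counted from the minimum at the reactant end of the path, by 0.9 kcal/mol, which counts as about the same.

Now the cost of the product. With the geometry's own level the calculation gives a reaction energy of 54.8 kcal/mol in electronic energy between the minima at the two ends of the path at B3LYP-D3(BJ)/def2-SVP in the gas phase. Leaving the dispersion term out, the same pair of minima shows a reaction energy of 53.7 kcal/mol in electronic energy between the minima at the two ends of the path at B3LYP/def2-SVP//B3LYP-D3(BJ)/def2-SVP in the gas phase. The remaining single point comes out with a reaction energy of 45.6 kcal/mol in electronic energy between the minima at the two ends of the path at M06-2X/def2-TZVP//B3LYP-D3(BJ)/def2-SVP in the gas phase.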